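Which bonds have to be made and broken in `C[C:6](C)=[C:4]=O.C[C:5]#[C:1]c1ccco1>>C[C:6]1(C)[C:4](=O)[C:1](c2ccco2)=[C:5]1C`?

As drawn, from left to right, this step is a [2+2] cycloaddition of a ketene with an alkyne to a cyclobutenone.

Two new bonds have to be made, C6-C5 and C4-C1. No pair of atoms bonded on the left of the arrow is parted on the right. C6-C4 drops to a single bond, and C1-C5, a triple bond on the left, stands as a double bond on the right.

Now take the molecules one at a time. The first partner is the ketene: C6 carries two methyl groups and a double bond to C4, and C4 carries a double bond to oxygen. The second partner is the alkyne: C5 carries one methyl group, and C1 carries a furan ring, joined through the ring carbon next to the furan oxygen. The product holds a four-membered ring of carbon atoms beside the furan ring. In that new ring, C6 is bonded to C4 and C5, while C4 is the carbonyl carbon and is bonded to C1. The furan ring on C1 therefore stands directly next to the carbonyl carbon, and the methyl group on C5 stands on the other end of the ring's double bond.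

Reaction energies are differences between the separate, relaxed molecules of the two sides; all energies are electronic energies in the gas phase; the geometries come from B3LYP-D3(BJ)/def2-SVP and stay the same at both levels. For this step the calculation gives a reaction energy of -49.5 kcal/mol at B3LYP-D3(BJ)/def2-SVP and of -42.1 kcal/mol at B3LYP-D3(BJ)/def2-TZVP: the reaction energy shifts by +7.4 kcal/mol. Within the class, over 76 counted steps, the shift has a median of +7.1 kcal/mol, eight of ten from +5.9 kcal/mol to +8.0 kcal/mol; this step, one of those counted, lies inside that span. As to a further step of the class, add 7.1 kcal/mol to its reaction energy at B3LYP-D3(BJ)/def2-SVP to estimate the one at B3LYP-D3(BJ)/def2-TZVP, allowing 1.2 kcal/mol, as far as that span reaches from the median; it is the shift's spread that the margin measures: how near either level comes to the true value is another matter. This step by the rule: -49.5 kcal/mol plus 7.1 kcal/mol comes to -42.4 kcal/mol, against -42.1 kcal/mol at B3LYP-D3(BJ)/def2-TZVP, a gap of 0.3 kcal/mol, inside the margin.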